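What happens along the path of `[CH:7]#[N+:3][CH2-:9].FC(F)[C:2]1=[CH:6]CCC1>>FC(F)[C@:2]12CCC[C@H:6]1[CH2:9][N:3]=[CH:7]2`?

Let us begin with what the drawing itself tells us. Take the reactant `[CH:7]#[N+:3][CH2-:9]`. Its chain runs C7, N3, C9. C7 carries one hydrogen and is triple-bonded to N3, which has the formal plus charge. C9 is a methylene end with the formal minus charge. Now the other reactant, `FC(F)[C:2]1=[CH:6]CCC1`. It is a five-membered carbon ring with one double bond in it. That double bond is C2-C6. C2 bears the difluoromethyl group, C6 bears one hydrogen, and each has a ring methylene group as its neighbour.

The drawing also says which bonds have to change. C7-C2 forms, and C9-C6 forms. C2-C6 drops to a single bond. In the product a new ring runs through C2, C6, C9, N3 and C7, and it shares C2-C6 with the old carbon ring. N3 has a double bond to C7 there, and the formal charges on N3 and C9 are gone.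

The step drawn here, read from left to right, is a 1,3-dipolar cycloaddition of a nitrile ylide to an alkene.

The drawing stops there. From here on the calculation speaks, and two conventions go with it. The setting, unless another is named: electronic energy, B3LYP-D3(BJ)/def2-SVP, the gas phase, with a barrier measured from the complex of the two partners. The charges are IAO charges and the bond orders are of Wiberg's kind, in the IAO basis.

Where does the transition state lie? The transition state is reached at 32% of the stretch of the path in which the bonds change. How high is it? The calculation gives a 9.3 kcal/mol barrier at B3LYP-D3(BJ)/def2-SVP in the gas phase, in electronic energy, above the complex of the two partners. Beside that figure stands a 10.9 kcal/mol barrier at ωB97M-V/def2-TZVP//B3LYP-D3(BJ)/def2-SVP in the gas phase, in electronic energy, above the complex of the two partners. How far have the two forming bonds come there? Early or late is judged here by the bond orders: on average the two forming bonds have come 22% of their way at the transition state (early under 40%, late over 60%), which makes it early; the place on the way, in per cent of the stretch, is a second measure. Is one of them ahead of the other at that point? C9-C6 and C7-C2 are about equally far along at the transition state.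

The path runs in one stage. And over the whole stretch, do C7-C2 and C9-C6 change together or one after the other? Along the path C9-C6 and C7-C2 change together. The two bonds can be placed on the stretch: C7-C2 reaches half of its change at 54% of the stretch of the path in which the bonds change, and C9-C6 reaches half of its change at 51% of that stretch.

Now look at C7, C2, C9 and C6 once more: at 50% of the stretch of the path in which the bonds change, the electronic energy at B3LYP-D3(BJ)/def2-SVP in the gas phase is 4.8 kcal/mol above the complex of the two partners, with C7-C2 at 2.24 Å (bond order 0.42), C9-C6 at 2.29 Å (0.48). Look at the same four atoms again: at 97% of that stretch the energy is -50.7 kcal/mol, with C7-C2 at 1.70 Å (bond order 0.89), C9-C6 at 1.72 Å (0.93).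

Mind that the point at 97% of that stretch is not the path's end: its energy stands 15.5 kcal/mol above the minimum at the product end of the path. The step as a whole has a reaction energy of -66.2 kcal/mol at B3LYP-D3(BJ)/def2-SVP in the gas phase, in electronic energy, between the minima at the two ends of the path. B3LYP-D3(BJ)/def2-SVP puts this step's reaction energy too high: on the same geometries ωB97M-V/def2-TZVP gives -73.5 kcal/mol.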